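`C1CC1[N+:6](=[CH2:4])[O-:3].FC(F)(F)C[C:9]#[CH:1]>>FC(F)(F)C[C:9]1=[CH:1][O:3][N:6](C2CC2)[CH2:4]1`

`CC[N+:6](=[CH2:4])[O-:3].FC(F)(F)C[C:9]#[CH:1]>>CC[N:6]1[CH2:4][C:9](CC(F)(F)F)=[CH:1][O:3]1`

The two reactions drawn here belong to one class: read from left to right, each is a 1,3-dipolar cycloaddition of a nitrone to an alkyne.

What stays the same in the cyclopropyl member and the ethyl member is the alkyne and the core of the nitrone. The alkyne is a terminal one: C1 carries its hydrogen, and C9 carries a methylene that leads to a trifluoromethyl group. The nitrone has a methylene end, C4, double-bonded to N6, and N6 also holds O3. N6 bears the formal plus charge and O3 the formal minus charge. Two bonds form in each reaction: C4-C9 and O3-C1. No bond breaks as drawn. C4-N6 drops to a single bond, and C9-C1 drops from a triple to a double bond. The one change is the group on N6: the cyclopropyl member has a three-membered carbon ring attached there through one of its ring carbons, and the ethyl member has an open two-carbon chain attached through its methylene. N6 takes no new bond of its own, and it stands right next to C4 and O3, which each take one. Each product is a neutral five-membered ring, running O3, N6, C4, C9, C1, with a nitrogen-oxygen single bond and a double bond between C9 and C1. The chain with the trifluoromethyl group stays on C9, and the varied group stays on N6.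

Which barrier is the lower is said only for gaps over 1.0 kcal/mol; the energies in both media rest on the geometries optimised in the gas phase; the numbers compared are electronic energies at B3LYP-D3(BJ)/def2-SVP; both members' barriers are counted from the separated molecules.

The barriers in the gas phase are 8.0 kcal/mol for the cyclopropyl member and 6.7 kcal/mol for the ethyl member: the ethyl member has the lower barrier, by 1.3 kcal/mol.

The cyclopropyl member's barrier stands at 10.0 kcal/mol and the ethyl member's at 9.0 kcal/mol in a conductor-like polarizable continuum model of toluene, a gap of 1.0 kcal/mol: too close to call.

Going from the gas phase to the conductor-like model of toluene, the barrier of the cyclopropyl member moves by +2.0 kcal/mol, that of the ethyl member by +2.3 kcal/mol; the gap between the two, counted as the ethyl member's barrier less the cyclopropyl member's, changes from -1.3 kcal/mol to -1.0 kcal/mol, by 0.3 kcal/mol.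

With 438 pairs of 420 reactions of this class counted, the sizes of the moves have these medians: 2.2 kcal/mol for a barrier, 0.2 kcal/mol for a gap; for eight of ten gaps the move is 0.5 kcal/mol or less; the order that is called in the gas phase, in 285 pairs, stands in the conductor-like model of toluene in 262, is turned round in none and is too close to call in 23; this pair is one of those counted.

Should a further pair of this class come up, carry the gap over from the gas phase to the conductor-like model of toluene unchanged and allow 0.5 kcal/mol, which covers eight cases of ten; a barrier by itself moves by 2.2 kcal/mol in the median, at least twice as far as a gap (0.2 kcal/mol); how true the continuum model is lies outside these numbers.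

For this pair the gap's move is 0.3 kcal/mol: within the 0.5 kcal/mol that covers eight cases of ten; and the order that is called in the gas phase cannot be called in the conductor-like model of toluene.

How often such an estimate holds was counted on some computed cases of the class; for further cases it may hold less often.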